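Amino, methyl and hydroxyl groups sit on or next to the reacting atoms of the step `C[N:1](O)[CH:5](N)/[CH:4]=[N:7]\O>>C[N:1](O)[CH:4]1[N:7](O)[CH:5]1N`. Its class: steps of two public data sets, computed anew, in which bonds between the same elements form, break and change their order in the same pattern. The reactant is an open chain, and every atom in it is drawn without a formal charge. C5 is a saturated carbon that bears one hydrogen, an amino group and N1, and a single bond joins it to C4. N1 is a neutral nitrogen with three single bonds: to C5, to a methyl group and to a hydroxyl group. C4 bears one hydrogen and is doubly bonded to N7, and N7 carries a second hydroxyl group. The four reacting atoms are therefore N1, C5, C4 and N7. The amino group and both hydroxyl groups stand on the atoms that react, yet none of their bonds appears among the changes, and every hydrogen stays on the atom that holds it in the reactant. Reactant and product are isomers. Two bonds form and one breaks. C5-N1 breaks, and N1-C4 forms, which places N1, with its methyl and hydroxyl groups, on the neighbouring carbon. C5-N7 forms, and C4-N7 drops to a single bond. At the saddle point the reacting atoms form a ring of four atoms. New in the product is a three-membered ring of C4, C5 and N7: C4 now bears N1 and one hydrogen, C5 the amino group and one hydrogen, and the ring nitrogen N7 its hydroxyl group. The geometries come from B3LYP-D3(BJ)/def2-SVP; the barriers, electronic energies in the gas phase, count from the minimum at the reactant end of the path. From M06-2X/def2-TZVP to ωB97M-V/def2-TZVP this step's barrier goes from 68.4 kcal/mol to 67.5 kcal/mol: by -0.9 kcal/mol. Over 101 steps of the class, computed alike, that change has a median of -0.8 kcal/mol; its middle eight tenths run from -1.9 kcal/mol to +0.4 kcal/mol: this step lies inside that span. For a next step of this class computed alike: add the class's median to the barrier at M06-2X/def2-TZVP and allow for 1.2 kcal/mol: in eight of ten or more of these steps the sum lay that near the barrier at ωB97M-V/def2-TZVP. This step's own sum, 67.6 kcal/mol, misses its barrier at ωB97M-V/def2-TZVP by 0.1 kcal/mol: within the allowance; taken as it is, the barrier at M06-2X/def2-TZVP misses that at ωB97M-V/def2-TZVP by 0.9 kcal/mol; this step is itself among the 101 steps counted.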